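`N#C[C:1]([CH:2]=[CH2:9])=[CH2:4].C[C:5](C1CC1)=[S:6]`

The question: which bonds change in this step, and what correction separates its two reaction energies?

The cyano group sits on C1 of the diene `N#C[C:1]([CH:2]=[CH2:9])=[CH2:4]`, and a methyl group and a cyclopropyl group sit on C5 of the thiocarbonyl compound `C[C:5](C1CC1)=[S:6]`; the product is `C[C@@:5]1(C2CC2)[CH2:4][C:1](C#N)=[CH:2][CH2:9][S:6]1`.

As drawn, from left to right, this step is a hetero-Diels-Alder reaction of a diene with a thiocarbonyl compound.

In the diene, C1 and C2 are the two inner carbons, joined by a single bond, and each carries a double bond to a methylene end: C1 to C4, C2 to C9. The cyano group stands next to the end C4, while C2, next to the end C9, bears one hydrogen. In the thiocarbonyl compound, C5 and S6 are joined by a double bond, and C5 bears no hydrogen. On the product side two bonds are new: C4-C5 forms between one methylene end and the thiocarbonyl carbon, and C9-S6 forms between the other methylene end and the sulfur. No bond breaks. C5-S6 drops to a single bond, C4-C1 drops to a single bond, C2-C9 drops to a single bond, and C1-C2 rises to a double bond. The product has a six-membered ring made of C5, C4, C1, C2, C9 and S6, with sulfur as its one heteroatom. C5 is a stereocentre in the product, drawn with one configuration, and the cyano group now stands on the ring double bond.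

Throughout this class two molecules become one; each reaction energy is the difference between the separate, relaxed molecules of the two sides: what the product side has, less what the reactant side has; energies, geometries and harmonic frequencies alike come from B3LYP-D3(BJ)/def2-SVP, gas phase; 298.15 K, every species an ideal gas at 1 atm; the entropy term means minus the temperature times the entropy of the product side less that of the reactant side, so lost entropy shows as a plus. The correction of this step is +18.6 kcal/mol: its reaction energy is -34.6 kcal/mol in electronic energy and -16.0 kcal/mol in free energy. +15.5 kcal/mol is the entropy term by itself: two freely moving molecules have become one, which trades translation and rotation for vibration; beside the entropy term stands +3.1 kcal/mol of zero-point energy and thermal enthalpy. Over all 30,148 computed steps in which two molecules become one, whatever their class, none larger than 28 non-hydrogen atoms, the corrections have their median at +18.1 kcal/mol; +16.0 kcal/mol to +19.8 kcal/mol holds four in five; a step of an unknown class can go by the rule by the count of molecules: add 18.1 kcal/mol to its electronic reaction energy, with a margin of 2.1 kcal/mol. The margin is too narrow for some kinds of joining, though, whose correction is only about 15 kcal/mol. For the 160 steps counted in this class alone the correction has a median of +17.9 kcal/mol and spans +16.9 kcal/mol to +18.9 kcal/mol in four cases of five; the step told here stands inside that range. The reaction energy in free energy of a further step of this class is estimated as its electronic reaction energy plus 17.9 kcal/mol, the margin being 1.0 kcal/mol (how far that range reaches from its median: at least four in five of the counted steps stay within that margin); both margins are on the correction between the two kinds of energy, neither on the level's own error. For this step the estimate by the count of molecules is -16.5 kcal/mol, the computed value -16.0 kcal/mol: 0.5 kcal/mol away, inside the count's margin of 2.1 kcal/mol. With the class's median instead, -34.6 kcal/mol plus 17.9 kcal/mol makes -16.7 kcal/mol, 0.7 kcal/mol away from the computed -16.0 kcal/mol, inside the class's margin of 1.0 kcal/mol; on this step the rule by the count of molecules is the closer of the two.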